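Student: How can one saddle point carry several barriers, and which of them is the barrier of this step?

Tutor: Start with the bonds in `COC(=O)[CH2:7][C:9](C)(C)[N+:1](=[O:5])[O-:8]>>COC(=O)[CH:7]=[C:9](C)C.[N:1](=[O:5])[OH:8]`: H7-O8 forms, while H7-C7 and C9-N1 break. The step drawn here, read from left to right, is a five-centre loss of nitrous acid from a nitroalkane.

Read the left side atom by atom. C7 is a methylene carbon that bears the ester group and H7. C9, its neighbour, bears two methyl groups and the nitrogen N1, and N1 carries O5 and O8. The hydrogen H7 has to pass from carbon to oxygen, and N1 has to part from C9. On the right side, C7-C9 rises to a double bond. The carbon chain remains as `COC(=O)[CH:7]=[C:9](C)C`, and N1, O5, O8 and H7 depart as `O=NO`. In the transition state, the ester carbonyl group is s-cis to the forming C7-C9 double bond.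

Your question now splits into three. How high is the saddle point? From which starting point is that height counted? And what becomes of the height when the method or the surroundings change?

Any energy needs a convention, so let us fix one. The setting, unless another is named: electronic energy, ωB97M-V/def2-TZVP//B3LYP-D3(BJ)/def2-SVP, the gas phase, with a barrier measured from the reactant at its lowest located minimum.

On that convention, the step has a barrier that comes to 41.9 kcal/mol above the reactant at its lowest located minimum, in electronic energy at ωB97M-V/def2-TZVP//B3LYP-D3(BJ)/def2-SVP in the gas phase.

Now the starting point. There is one reactant on the left. The same saddle point also has a barrier that comes to 42.0 kcal/mol above the minimum at the reactant end of the path, in electronic energy at ωB97M-V/def2-TZVP//B3LYP-D3(BJ)/def2-SVP in the gas phase.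

Next comes the level. The structures stay as they are, and only the energy method changes. On the geometries optimised at B3LYP-D3(BJ)/def2-SVP, the saddle point's and those of the minima on both sides, the barrier in electronic energy above the reactant at its lowest located minimum in the gas phase comes to 38.4 kcal/mol at B3LYP-D3(BJ)/def2-SVP, 46.5 kcal/mol at M06-2X/6-31G(d), 43.0 kcal/mol at M06-2X/def2-TZVP and 41.9 kcal/mol at ωB97M-V/def2-TZVP.

Two of those values can be set against the level that produced the geometry. In electronic energy in the gas phase, the change from B3LYP-D3(BJ)/def2-SVP to M06-2X/6-31G(d)//B3LYP-D3(BJ)/def2-SVP raises the barrier, counted from the reactant at its lowest located minimum, by 8.1 kcal/mol. The second comparison runs the same way: in electronic energy in the gas phase, the change from B3LYP-D3(BJ)/def2-SVP to M06-2X/def2-TZVP//B3LYP-D3(BJ)/def2-SVP raises the barrier, counted from the reactant at its lowest located minimum, by 4.6 kcal/mol.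

Three continuum media come last, each set beside the gas phase. At B3LYP-D3(BJ)/def2-SVP, in electronic energy, the SMD (solvation model based on density) continuum model of acetonitrile in place of the gas phase raises the barrier, counted from the reactant at its lowest located minimum, by 1.5 kcal/mol. Turning to toluene, at B3LYP-D3(BJ)/def2-SVP, in electronic energy, a conductor-like polarizable continuum model of toluene in place of the gas phase moves the barrier, counted from the reactant at its lowest located minimum, by 0.5 kcal/mol: the two values count as about the same. With the second toluene model, at B3LYP-D3(BJ)/def2-SVP, in electronic energy, the SMD (solvation model based on density) continuum model of toluene in place of the gas phase moves the barrier, counted from the reactant at its lowest located minimum, by 0.6 kcal/mol: the two values count as about the same.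

Where does the step lead? The path ends with a reaction energy that comes to 16.6 kcal/mol between the minima at the two ends of the path, in electronic energy at B3LYP-D3(BJ)/def2-SVP in the gas phase. The step has a reaction energy that comes to 14.3 kcal/mol between the minima at the two ends of the path, in electronic energy at ωB97M-V/def2-TZVP//B3LYP-D3(BJ)/def2-SVP in the gas phase.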